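In `C#CC[C:8](=[O:6])[C:1](C)=O` two carbonyl carbons stand side by side. C8 carries the oxygen O6 and a methylene group that leads on to a terminal alkyne. C1 carries a methyl group and a carbonyl oxygen of its own. With labels the molecule reads `C#CC[C:8](=[O:6])[C:1](C)=O`. In the product `C#CC/[C-:8]=[O+:6]/[C:1](C)=O` the acetyl carbon C1 is attached to O6, which is drawn with a positive formal charge, while C8 is drawn with a negative formal charge and keeps only the methylene group and O6 as neighbours. Reading one structure against the other, C8-C1 breaks and C1-O6 forms: the acetyl group moves from carbon to the neighbouring oxygen. The propargyl chain, the methyl group and the acetyl oxygen keep their places throughout. The reacting atoms C1, C8 and O6 form a ring of three atoms at the saddle point.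

The saddle point and the minima on both sides of it were optimised at B3LYP-D3(BJ)/def2-SVP in the gas phase; each further level enters as a single point on those structures. How high is the barrier of this acetyl shift, and how much does the number move from one level to another? What does the reaction energy come to? A convention comes before any number: unless something else is named, an energy here is an electronic energy at B3LYP-D3(BJ)/def2-SVP in the gas phase, and a barrier is counted from the minimum at the reactant end of the path. For the climb, the barrier in electronic energy above the minimum at the reactant end of the path in the gas phase, always with the saddle point and the minima on both sides as optimised at B3LYP-D3(BJ)/def2-SVP, comes to 65.7 kcal/mol at B3LYP-D3(BJ)/def2-SVP, 63.9 kcal/mol at B3LYP/def2-SVP, 63.7 kcal/mol at M06-2X/def2-TZVP and 62.9 kcal/mol at ωB97M-V/def2-TZVP.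

The reaction energies go through the same list of levels. At the geometry's own level the calculation finds a reaction energy of 53.8 kcal/mol in electronic energy between the minima at the two ends of the path at B3LYP-D3(BJ)/def2-SVP in the gas phase. Leaving the dispersion term aside gives a reaction energy of 52.2 kcal/mol in electronic energy between the minima at the two ends of the path at B3LYP/def2-SVP//B3LYP-D3(BJ)/def2-SVP in the gas phase. Next comes a reaction energy of 50.0 kcal/mol in electronic energy between the minima at the two ends of the path at M06-2X/def2-TZVP//B3LYP-D3(BJ)/def2-SVP in the gas phase. The fourth entry is a reaction energy of 49.8 kcal/mol in electronic energy between the minima at the two ends of the path at ωB97M-V/def2-TZVP//B3LYP-D3(BJ)/def2-SVP in the gas phase.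

What remains is the distance of each barrier from that of the geometry's own level. As for the dispersion term, at B3LYP-D3(BJ)/def2-SVP, in electronic energy, the D3(BJ) dispersion term raises the barrier, counted from the minimum at the reactant end of the path, by 1.7 kcal/mol. Then, in electronic energy in the gas phase, the change from B3LYP-D3(BJ)/def2-SVP to M06-2X/def2-TZVP//B3LYP-D3(BJ)/def2-SVP lowers the barrier, counted from the minimum at the reactant end of the path, by 2.0 kcal/mol. Finally, in electronic energy in the gas phase, the change from B3LYP-D3(BJ)/def2-SVP to ωB97M-V/def2-TZVP//B3LYP-D3(BJ)/def2-SVP lowers the barrier, counted from the minimum at the reactant end of the path, by 2.8 kcal/mol.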